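In `COC(=O)C[N+:1](=[CH2:4])[O-:7].C[C:3]#[CH:9]>>COC(=O)C[N:1]1[CH2:4][C:3](C)=[CH:9][O:7]1`, the bonds to be made are C4-C3 and O7-C9, and no link between two atoms is broken outright. As drawn, from left to right, this step is a 1,3-dipolar cycloaddition of a nitrone to an alkyne. The nitrone `[CH2:4]=[N+:1]([O-:7])CC(=O)OC` carries a formal positive charge on N1 and a formal negative charge on O7, and C4 is a methylene end joined to N1 by a double bond. N1 bears a third substituent, a methylene carbon attached to a methyl ester group. The alkyne `[CH:9]#[C:3]C` is propyne: C9 is its terminal carbon and bears one hydrogen, and C3 is its internal carbon and bears the methyl group. The product side holds one neutral molecule, `COC(=O)C[N:1]1[CH2:4][C:3](C)=[CH:9][O:7]1`, with a five-membered ring of N1, C4, C3, C9 and O7 in which nitrogen and oxygen are direct neighbours. The new bond C4-C3 joins the methylene end of the nitrone to the methyl-bearing alkyne carbon, and the new bond O7-C9 joins the oxygen to the terminal alkyne carbon. C4-N1 drops to a single bond. C3-C9, a triple bond in propyne, is a double bond in the ring. N1 and O7 carry no formal charge in the product. Each reaction energy is taken between the separate, relaxed molecules of the two sides; the comparison is of electronic energies in the gas phase; both levels are run on one set of geometries, from B3LYP-D3(BJ)/def2-SVP. At B3LYP-D3(BJ)/def2-SVP this step's reaction energy is -51.8 kcal/mol; at B3LYP-D3(BJ)/def2-TZVP it is -43.7 kcal/mol; the shift is +8.1 kcal/mol. Among the 416 steps counted for this class, the median shift is +7.6 kcal/mol and eight of ten fall between +6.4 kcal/mol and +8.9 kcal/mol; among those counted, this step lies inside that span. On a further step of the class, add 7.6 kcal/mol to the value at B3LYP-D3(BJ)/def2-SVP, and the result estimates its reaction energy at B3LYP-D3(BJ)/def2-TZVP, allowing 1.3 kcal/mol, as far as that span reaches from the median; the margin tells how well the one level can stand in for the other in this class, not how accurate either is. On this step: -51.8 kcal/mol plus 7.6 kcal/mol gives -44.2 kcal/mol; the calculation at B3LYP-D3(BJ)/def2-TZVP has -43.7 kcal/mol; the difference, 0.5 kcal/mol, is inside the margin.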